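Start with the step as drawn, and read the groups on the reacting atoms straight off it: `CCC[CH2:7][OH:4].CS(=O)(=O)/[N:5]=[CH:6]/C>>CCC[CH:7]=[O:4].CS(=O)(=O)[NH:5][CH2:6]C`. The step drawn here, read from left to right, is an uncatalysed transfer of two hydrogens from an alcohol to an imine. What sits at the reacting atoms? On the left you have butanol: C7 carries O4, a propyl chain, H7 and a further hydrogen, and O4 carries H4. Beside it stands an imine: N5 carries a methanesulfonyl group, and C6, joined to N5 by the double bond, carries a methyl group and one hydrogen. Which bonds change? H7 passes from C7 to C6: H7-C7 breaks and H7-C6 forms. H4 passes from O4 to N5: O4-H4 breaks and H4-N5 forms. C7-O4 rises to a double bond, and C6-N5 drops to a single bond. What do you have on the right? One product is butanal, with C7 as its aldehyde carbon. The other is a methanesulfonamide: N5 bears the former H4, and C6 is the methylene carbon of an ethyl group on N5. Every barrier here is an electronic energy at B3LYP-D3(BJ)/def2-SVP; the structures are the gas-phase ones throughout, and a solvent model is laid on them in single-point calculations; a barrier is counted from the separated molecules. This step's barrier is 15.4 kcal/mol in the gas phase and 17.4 kcal/mol in a conductor-like polarizable continuum model of toluene; that makes a shift of +2.0 kcal/mol. Looking at all 167 counted steps of this class, the median of the shifts is +0.8 kcal/mol, and +0.4 kcal/mol to +1.1 kcal/mol is the span of eight in ten; this step is one of the counted; it lies above that span. As for a further step of this class, add 0.8 kcal/mol to its barrier in the gas phase to estimate the one in the conductor-like model of toluene; the margin on that is 0.4 kcal/mol, the farthest that the span runs from its median; the margin takes up the spread of the shift: how near a continuum model comes to a real solvent is another matter. This step's barrier by the rule is 15.4 kcal/mol plus 0.8 kcal/mol, which is 16.2 kcal/mol; computed in the conductor-like model of toluene, the barrier is 17.4 kcal/mol, and that leaves 1.2 kcal/mol, outside the margin; the barrier in the gas phase, left as it is, lies 2.0 kcal/mol from the value computed in the conductor-like model of toluene. B3LYP-D3(BJ)/def2-SVP puts this step's gas-phase barrier too low: on the same geometries ωB97M-V/def2-TZVP gives 26.1 kcal/mol.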